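Let us put the two reactions on the board and read them as drawn. Both members use the diene `[CH2:8]=[CH:9][C:1](=[CH2:5])Br`, with a bromine on C1. The partner is a ketone in a ring of five atoms: `C[C:3]1=[CH:2]CCC1=O` in the methyl member and `O=C1CC[CH:2]=[C:3]1Br` in the bromo member. The one change is the group on C3, methyl or bromo. C3 is a carbon of the ring double bond, and it stands right next to the carbonyl carbon. Two bonds form, C5-C3 and C8-C2, so the varied group sits on an atom that takes a new bond.

From the structures alone, one would expect the two groups to act in opposite senses. The forecaster reasoned that a bromine on C3 would withdraw electron density from the double bond and lower its empty orbital, which would sharpen the match with the filled orbital of the diene. It reasoned that a methyl group would donate electron density and raise that empty orbital. The forecaster concluded that the bromo member should have the lower barrier. It also guessed the size of the gap, reasoning that a methyl group next to the carbonyl would deactivate fairly strongly and that a bromine there would activate mildly.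

The level is ωB97M-V/def2-TZVP//B3LYP-D3(BJ)/def2-SVP in the gas phase and the energies are given in electronic energy, unless something else is named; a barrier is counted from the separated molecules. On the order of the two members: the blind forecast that the bromo member would have the lower barrier holds: the barrier in electronic energy above the separated molecules at ωB97M-V/def2-TZVP//B3LYP-D3(BJ)/def2-SVP in the gas phase for the methyl member, 21.2 kcal/mol, is higher than that for the bromo member, 19.5 kcal/mol. The blind forecast of 2.5 kcal/mol for the gap by which the bromo member would lie below the other, both barriers taken in electronic energy above the separated molecules at ωB97M-V/def2-TZVP//B3LYP-D3(BJ)/def2-SVP in the gas phase, came out 0.8 kcal/mol too large, which counts as a hit. In the calculation, the barrier in electronic energy above the separated molecules at ωB97M-V/def2-TZVP//B3LYP-D3(BJ)/def2-SVP in the gas phase of the bromo member lies 1.7 kcal/mol below that of the methyl member.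

Now we turn to the transition states, where the reacting atoms form a ring of six atoms, endo in both members. By bond order is meant the Wiberg bond order in the IAO basis, by charge the IAO charge, at B3LYP-D3(BJ)/def2-SVP. The group stands on C3. The bond to ask about now is C5-C3. C5-C3 at the transition state of the bromo member, 2.47 Å, is longer than that bond at the transition state of the methyl member, 2.41 Å. Then comes C8-C2, at the neighbouring carbon: C8-C2 at the transition state of the bromo member, 2.06 Å, is shorter than that bond at the transition state of the methyl member, 2.11 Å. Within each member, we compare the two bonds. At the transition state of the methyl member, C8-C2 is further along than C5-C3, and at the transition state of the bromo member, C8-C2 is further along than C5-C3. The transition state is early in both members.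

What charge sits on C3, the atom that bears the group? The charge on C3 at the transition state of the methyl member, -0.03 e, is more positive than that at the transition state of the bromo member, -0.13 e. At the other reacting carbons, the two members are about the same in the charge on C8, the charge on C5 and the charge on C2, all at the transition state.

Where does the step end? The reaction energy in electronic energy between the separate, relaxed molecules of the two sides at ωB97M-V/def2-TZVP//B3LYP-D3(BJ)/def2-SVP in the gas phase for the bromo member, -45.2 kcal/mol, is lower than that for the methyl member, -41.3 kcal/mol. One more pair of barriers goes on the board: the barrier in electronic energy above the separated molecules at B3LYP-D3(BJ)/def2-SVP in the gas phase for the bromo member, 12.0 kcal/mol, is lower than that for the methyl member, 14.1 kcal/mol.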